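Two bonds have to be made in `C1CC1[N+:3](=[CH2:5])[O-:6].COC[N:2]=[CH2:9]>>COC[N:2]1[CH2:5][N:3](C2CC2)[O:6][CH2:9]1`: C5-N2 and O6-C9. The step drawn here, read from left to right, is a 1,3-dipolar cycloaddition of a nitrone to an imine. In the nitrone, the carbon end, C5, is a methylene doubly bonded to N3. N3 carries the formal positive charge and a cyclopropyl group, a three-membered carbon ring attached through one of its carbons. O6 is drawn on N3 by a single bond and carries the formal negative charge. In the imine, C9 is a methylene doubly bonded to N2, and N2 carries a methoxymethyl group, a chain running from N2 through a methylene and an ether oxygen to a methyl. Both reacting carbons bear hydrogen and nothing else beyond their bonds to nitrogen.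

The labels give the pairing: N2 of the imine joins C5 of the nitrone, and C9 of the imine joins O6. Each molecule is thus bonded to the other at both of its reacting ends. As drawn, no pair of atoms comes apart. C5-N3 drops to a single bond, and N2-C9 drops to a single bond. N3 and O6 stay joined, with a single bond drawn on both sides of the arrow.

The product is a neutral five-membered ring of N2, C5, N3, O6 and C9, with both formal charges gone. N3 bears the cyclopropyl group and N2 the methoxymethyl group. C5 is now a methylene between the two nitrogens, and C9 a methylene between N2 and O6.

On geometries from B3LYP-D3(BJ)/def2-SVP throughout: electronic energies in the gas phase, with barriers from the separated molecules. Between B3LYP/def2-SVP and B3LYP-D3(BJ)/def2-SVP this step's barrier moves by -7.9 kcal/mol: from 12.3 kcal/mol to 4.4 kcal/mol. For that change the class's median is -8.0 kcal/mol over 56 steps computed alike; eight of ten lie between -9.1 kcal/mol and -6.7 kcal/mol; this step lies inside that span. The barrier at B3LYP/def2-SVP with the class's median added came within 1.3 kcal/mol of the barrier at B3LYP-D3(BJ)/def2-SVP in eight of ten or more of these steps: allow for as much on a next step of the class. This step's own sum, 4.3 kcal/mol, misses its barrier at B3LYP-D3(BJ)/def2-SVP by 0.1 kcal/mol: within the allowance; without the median added the miss is 7.9 kcal/mol; this step is one of the 56 steps counted.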